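Notes on this one, groups first. The reactant `C/[N:6]=[C:8](C(F)(F)F)/[CH:1]=[CH:7]\[O:4][Si:5](C)(C)C` has a trimethylsilyl group on O4, a methyl group on N6 and a trifluoromethyl group on C8. C1 and C7 each carry one hydrogen. The product is `C[N:6](/[C:8](C(F)(F)F)=[CH:1]\[CH:7]=[O:4])[Si:5](C)(C)C`. The step drawn here, read from left to right, is a 1,5-shift of a silyl group from oxygen to nitrogen.

Reading the reactant along its backbone: N6 is double-bonded to C8, C8 is single-bonded to C1, C1 is double-bonded to C7, C7 is single-bonded to O4, and O4 is single-bonded to Si5. The chain is open: neither molecule has a ring as drawn, and neither carries a formal charge. As drawn, C8 and O4 stand cis across the double bond between C1 and C7, and the methyl group on N6 stands trans to C1 across the double bond between N6 and C8. So the reactant is a silyl enol ether at one end and an imine at the other, with N6 bearing two substituents, the methyl group and C8.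

Si5 changes partner and keeps its three methyl groups: O4-Si5 breaks and the new bond N6-Si5 forms. Along the backbone the bonding changes at every link. C7-O4 rises to a double bond, C1-C7 drops to a single bond, C8-C1 rises to a double bond, and N6-C8 drops to a single bond. The trifluoromethyl group stays on C8. N6 now bears the methyl group, Si5 and C8, and C7, with its hydrogen and O4, is an aldehyde carbon.

Geometries from B3LYP-D3(BJ)/def2-SVP; on them electronic energies in the gas phase, barriers from the reactant at its lowest located minimum. This step's barrier reads 9.9 kcal/mol at B3LYP-D3(BJ)/def2-SVP and 11.2 kcal/mol at ωB97M-V/def2-TZVP, a move by +1.3 kcal/mol. The class's own record, 46 steps computed alike: a median move of 0.0 kcal/mol, eight of ten from -0.8 kcal/mol to +1.3 kcal/mol: this step lies at the upper edge of that span. Between B3LYP-D3(BJ)/def2-SVP and ωB97M-V/def2-TZVP the class's median move is small, 0.0 kcal/mol: on a next step of this class computed alike it is the allowance that counts: 1.3 kcal/mol around the barrier at B3LYP-D3(BJ)/def2-SVP with the median added, as in eight of ten or more of these steps. For this step the sum is 9.9 kcal/mol and the barrier at ωB97M-V/def2-TZVP 11.2 kcal/mol: 1.3 kcal/mol apart, within the allowance; taken as it is, the barrier at B3LYP-D3(BJ)/def2-SVP misses that at ωB97M-V/def2-TZVP by 1.3 kcal/mol; this step is itself among the 46 steps counted.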